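Bonds to sort out in `C[S@:8](=[O:6])[C:5](C)(C)[CH2:9]CCC#N>>C[S:8][OH:6].C[C:5](C)=[CH:9]CCC#N`: H9-O6 has to be made, H9-C9 and C5-S8 have to be broken. The step drawn here, read from left to right, is a sulfoxide syn elimination. The reactant is `C[S@:8](=[O:6])[C:5](C)(C)[CH2:9]CCC#N`. S8 carries a methyl group, O6 and C5, and its configuration is drawn as defined. C5 carries two methyl groups besides S8 and C9. C9 is a methylene carbon: it holds H9, a second hydrogen, C5 and a chain of two further methylene units that ends in the cyano group. The reacting atoms are linked in the drawing as one chain, H9 to C9 to C5 to S8 to O6. H9 passes from C9 to O6. The sulfur-oxygen bond is drawn double in the reactant and single in the product. Two molecules stand on the right. One is methanesulfenic acid, `C[S:8][OH:6]`, with a methyl group on S8 and the former H9 on O6. The other is the alkene `C[C:5](C)=[CH:9]CCC#N`: C9-C5 rises to a double bond, with two methyl groups at C5, and one hydrogen and the cyano-bearing chain at C9. The zero of every barrier is the reactant at its lowest located minimum; every structure stays as optimised in the gas phase; a solvent model changes the energy alone; the barriers told here are electronic energies, all at B3LYP-D3(BJ)/def2-SVP. This step's barrier is 22.6 kcal/mol in the gas phase and 24.1 kcal/mol in a conductor-like polarizable continuum model of acetonitrile: the change of medium shifts the barrier by +1.5 kcal/mol. With 127 steps of this class counted, eight of ten shifts lie from +0.8 kcal/mol to +3.0 kcal/mol, around a median of +2.0 kcal/mol; this step, itself counted, lies within that span. If a further step of this class is in question, its barrier in the gas phase plus 2.0 kcal/mol stands for the one in the conductor-like model of acetonitrile, in most cases within 1.2 kcal/mol, the farthest that the span runs from its median; the margin takes up the spread of the shift: how near a continuum model comes to a real solvent is another matter; the margin of this class is larger than half of its median shift (1.2 kcal/mol against 2.0 kcal/mol): in eight of ten counted steps the barrier shifts the same way, by +0.8 kcal/mol at one end and +3.0 kcal/mol at the other, so the class gives the direction and not the size. On the present step 22.6 kcal/mol plus 2.0 kcal/mol comes out at 24.6 kcal/mol; the barrier computed in the conductor-like model of acetonitrile is 24.1 kcal/mol; the gap, 0.5 kcal/mol, lies inside the margin; had nothing been added, 1.5 kcal/mol would lie between the two.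

How often such an estimate holds was counted on some computed cases of the class; for further cases it may hold less often.

This step's gas-phase barrier is better taken from ωB97M-V/def2-TZVP, which on the same geometries gives 34.8 kcal/mol.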